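`C=[CH:3][C:4](=O)[O:7][C:2](N)=O`

The bonds to be made and broken, C2-C3, C4-C3 and C2-O7, can be read off the drawn reaction: `C=[CH:3][C:4](=O)[O:7][C:2](N)=O>>C=[CH:3][C:2](N)=O.O=[C:4]=[O:7]`. The steps classed with this one are steps that start from one molecule, taken from two public data sets and computed anew; they share one pattern of bonds with it: a carbon-carbon bond forms, a carbon-carbon bond breaks, a carbon-oxygen bond breaks and a carbon-oxygen single bond becomes a double bond. For the class it counts which bonds change and which of them share an atom, nothing else in the molecule; no member has more than 10 non-hydrogen atoms. The reactant `C=[CH:3][C:4](=O)[O:7][C:2](N)=O` is an open chain, a mixed anhydride of acrylic acid and carbamic acid. C3 is the inner carbon of the vinyl group: it bears one hydrogen, is double-bonded to a methylene end and is joined to the carbonyl carbon C4. C4 bears a carbonyl oxygen, and O7 links it to a second carbonyl carbon, C2. C2 bears its own carbonyl oxygen and an amino group with two hydrogens. In the step C2-C3 forms, C4-C3 breaks, C2-O7 breaks and C4-O7 rises to a double bond. C2, C3, C4 and O7 are the reacting atoms, and at the saddle point they form a ring of four atoms. What is new in `C=[CH:3][C:2](N)=O`, acrylamide, is the bond from the vinyl carbon C3 to the amide carbon C2, which now bears C3, the amino group and its carbonyl oxygen. C4 and O7 depart as `O=[C:4]=[O:7]`, carbon dioxide, in which C4 bears two double bonds to oxygen. Barriers from the minimum at the reactant end of the path, in electronic energy, in the gas phase, on geometries optimised at B3LYP-D3(BJ)/def2-SVP. The barrier of this step: 65.3 kcal/mol at B3LYP-D3(BJ)/def2-SVP; 70.9 kcal/mol at ωB97M-V/def2-TZVP; the move, +5.6 kcal/mol. In its class, 107 steps computed alike, the same change comes to +3.0 kcal/mol in the median and to between +0.7 kcal/mol and +5.0 kcal/mol in eight of ten: this step lies over the upper end of that span. What carries over to a next step computed alike is the barrier at B3LYP-D3(BJ)/def2-SVP plus the class's median, with an allowance of 2.3 kcal/mol, as an estimate of the barrier at ωB97M-V/def2-TZVP: in the class itself that held for eight of ten or more of the steps. Taken as it is, this step's barrier at B3LYP-D3(BJ)/def2-SVP misses the one at ωB97M-V/def2-TZVP by 5.6 kcal/mol; once the median is added the distance is 2.6 kcal/mol (the sum: 68.3 kcal/mol): outside the allowance. This step is one of the 107 steps counted.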